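`COC(=O)C[N+:7](=[CH2:2])[O-:4].CO[CH:3]=[CH2:6]>>COC(=O)C[N:7]1[CH2:2][C@H:3](OC)[CH2:6][O:4]1`

`COC(=O)C[N+:7](=[CH2:2])[O-:4].O=[N+]([O-])[CH:3]=[CH2:6]>>COC(=O)C[N:7]1[CH2:2][C@@H:3]([N+](=O)[O-])[CH2:6][O:4]1`

The two reactions shown share their class: either one, taken from left to right as drawn, is a 1,3-dipolar cycloaddition of a nitrone to an alkene.

One swap separates the two structures: C3 carries a methoxy group in the methoxy member and a nitro group in the nitro member. The rest of the drawing is common to both, so one description of the bonds covers them. Left-hand side: two separate molecules. One is the nitrone, with its double bond C2-N7, a formal plus on N7 and a formal minus on O4. The other is the alkene, with its double bond C3-C6. Right-hand side: one molecule containing a five-membered ring, which runs N7, C2, C3, C6, O4 and closes back on N7. Two new bonds appear on the right, C2-C3 and O4-C6, and they join the two molecules. C2-N7 drops to a single bond, C3-C6 drops to a single bond, and the formal charges on N7 and O4 are gone. Now the position of the varied group. It stands directly on C3 on both sides: an alkene carbon on the left, a ring carbon bonded to C2 and C6 on the right. That puts it on one end of the new bond C2-C3, and one atom away from C6, the carbon end of the new bond O4-C6.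

The reaction energies compared are electronic ones, for the gas phase; lower means further towards the negative; at 1.0 kcal/mol or less apart, two reaction energies are too close to call; both reaction energies are defined alike: the difference between the separate, relaxed molecules of the two sides, with the left-hand side subtracted; at neither level is a structure relaxed again: reactants and products stand as optimised at B3LYP-D3(BJ)/def2-SVP.

At B3LYP-D3(BJ)/def2-SVP the methoxy member shows a reaction energy of -30.0 kcal/mol, the nitro member one of -35.8 kcal/mol; the two differ by 5.8 kcal/mol, with the nitro member the lower.

At B3LYP-D3(BJ)/def2-TZVP, -22.7 kcal/mol is computed as the reaction energy of the methoxy member, -26.3 kcal/mol as that of the nitro member: a difference of 3.6 kcal/mol, and the nitro member lies lower.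

The difference, the nitro member's reaction energy less the methoxy member's, is itself a reaction energy: that of a formal exchange, the nitro member's reaction run forwards and the methoxy member's run backwards.

The shifts from B3LYP-D3(BJ)/def2-SVP to B3LYP-D3(BJ)/def2-TZVP are +7.3 kcal/mol (the methoxy member) and +9.5 kcal/mol (the nitro member); the difference between the two changes by 2.2 kcal/mol, from -5.8 kcal/mol to -3.6 kcal/mol.

For this class the count runs over 542 pairs, which draw on 654 reactions: 0.6 kcal/mol is the median size of a difference's change, 7.4 kcal/mol that of a reaction energy's shift; in eight pairs out of ten the change is 1.2 kcal/mol or less; for the 389 pairs that can be ranked at B3LYP-D3(BJ)/def2-SVP, the ranking at B3LYP-D3(BJ)/def2-TZVP is the same in 358, reversed in none and too close to call in 31; the pairs counted for the class include this pair.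

In the case of one more pair from this class, the difference at B3LYP-D3(BJ)/def2-TZVP can be put equal to the one at B3LYP-D3(BJ)/def2-SVP, a rule that is off by 1.2 kcal/mol or less eight times out of ten; of the 389 ranked pairs the ranking survives in 358; a difference changes by 0.6 kcal/mol in the median, a reaction energy on its own shifts by 7.4 kcal/mol: at least twice as much; whether either level is right in itself, these counts do not say.

In this pair the difference changes by 2.2 kcal/mol, outside the rule's 1.2 kcal/mol; at B3LYP-D3(BJ)/def2-SVP as at B3LYP-D3(BJ)/def2-TZVP, the lower reaction energy belongs to the nitro member.

How often such an estimate holds was counted on some computed cases of the class; for further cases it may hold less often.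

With the geometries unchanged, a better level, ωB97M-V/def2-TZVP, gives reaction energies of -32.9 kcal/mol for the methoxy member and -37.2 kcal/mol for the nitro member.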